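`CS/[CH:9]=[CH:5]/[CH:4]=[CH2:7].Fc1cc(F)cc([CH:3]=[O:8])c1`

The question is how the group on C9 changes the barrier of one cycloaddition, and which other quantity changes with it from member to member.

In the methylthio member the diene `CS/[CH:9]=[CH:5]/[CH:4]=[CH2:7]` meets the aldehyde `Fc1cc(F)cc([CH:3]=[O:8])c1`, and the whole reaction as drawn is `CS/[CH:9]=[CH:5]/[CH:4]=[CH2:7].Fc1cc(F)cc([CH:3]=[O:8])c1>>CS[C@H:9]1[CH:5]=[CH:4][CH2:7][C@@H:3](c2cc(F)cc(F)c2)[O:8]1`. C9 is the diene end that carries the group, and C5 is its neighbour in the chain. The other diene end, C7, is a methylene end joined to C4, and it bears no group. C7 lies three bonds from C9 along the chain. C3 is the aldehyde carbon, bonded to O8 and to a ring with two fluorine atoms, and this partner stays the same in all four members.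

Two bonds form in every member, C7-C3 and C9-O8. The product holds a ring of six atoms: O8, C3, C7, C4, C5 and C9. Along the way C3-O8 drops to a single bond, C7-C4 drops to a single bond, C5-C9 drops to a single bond and C4-C5 rises to a double bond. In the product the varied group sits on C9, the ring carbon bonded to O8, and the fluorinated ring sits on C3, the ring carbon on the other side of O8.

Only the group on C9 differs, and it stands directly on a reacting atom. The members fall into two pairs by the atom attached to C9. In `[CH2:7]=[CH:4]/[CH:5]=[CH:9]/SC` that atom is the sulfur of the methylthio group, and in `[CH2:7]=[CH:4]/[CH:5]=[CH:9]/F` it is a single fluorine atom. In these two members an atom other than carbon sits on C9. In `[CH2:7]=[CH:4]/[CH:5]=[CH:9]/C` and `[CH2:7]=[CH:4]/[CH:5]=[CH:9]/C(C)=O` the attached atom is carbon. The methyl group has only hydrogens on that carbon. The acetyl group is attached through its carbonyl carbon, and that carbonyl group forms one unbroken chain of alternating double and single bonds with C9, C5, C4 and C7.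

From the structures alone, the forecaster reasoned that the diene would supply the electrons and that C3 would be the electrophilic site. It expected positive character to build at C9 while the bond to O8 was still long. A group on C9 that could donate electron density should lower the barrier, and one that withdrew should raise it. The forecaster reasoned that the sulfur lone pair would stabilize cationic character at C9 most strongly, so the lowest barrier should belong to the methylthio member. The methyl group should come next as a weaker donor. Fluorine was thought to be ambiguous. Its lone pairs might donate somewhat, but its strong inductive withdrawal should weaken the diene as a nucleophile. The forecaster judged that the fluoro member would sit above the methyl member. The acetyl group should pull density out of the diene and should give the highest barrier of the four.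

Unless something else is named, an energy here is an electronic energy at ωB97M-V/def2-TZVP on geometries from B3LYP-D3(BJ)/def2-SVP in the gas phase and a barrier is counted from the separated molecules. Turning to the four barriers, the blind forecast that the barriers would rise in the order the methylthio member, the methyl member, the fluoro member and the acetyl member holds as far as the calculation tells them apart: in rising order of the barrier in electronic energy above the separated molecules at ωB97M-V/def2-TZVP//B3LYP-D3(BJ)/def2-SVP in the gas phase: the methylthio member, 18.2 kcal/mol; the fluoro member, 20.5 kcal/mol, and the methyl member, 20.6 kcal/mol, about the same; the acetyl member, 24.0 kcal/mol. Those values span a range of 5.8 kcal/mol between the lowest and the highest value of the barrier in electronic energy above the separated molecules at ωB97M-V/def2-TZVP//B3LYP-D3(BJ)/def2-SVP in the gas phase in the series. Beside it stands a range of 5.6 kcal/mol between the lowest and the highest value of the barrier in electronic energy above the separated molecules at B3LYP-D3(BJ)/def2-SVP in the gas phase in the series.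

Now the reaction energies. In rising order of the reaction energy in electronic energy between the separate, relaxed molecules of the two sides at ωB97M-V/def2-TZVP//B3LYP-D3(BJ)/def2-SVP in the gas phase: the fluoro member, -30.1 kcal/mol; the methyl member, -27.0 kcal/mol; the methylthio member, -24.7 kcal/mol, and the acetyl member, -24.1 kcal/mol, about the same. Does the reaction energy go along with the barrier here? Among the four members, in two of the four pairs that differ in both, the lower barrier in electronic energy above the separated molecules at ωB97M-V/def2-TZVP//B3LYP-D3(BJ)/def2-SVP in the gas phase goes with the lower reaction energy between the separate, relaxed molecules of the two sides, in the other two with the higher: the two do not go one way together; in one further pair the barrier differs though the reaction energy does not.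

The next quantity is how far each new bond has come at the transition state. By bond order is meant the Wiberg bond order in the IAO basis, by charge the IAO charge, at B3LYP-D3(BJ)/def2-SVP. For the carbon-carbon bond, C7-C3 has made 54% of its change in bond order at the transition state of the methylthio member, and C7-C3 has made 51% of its change in bond order at the transition state of the acetyl member. In the remaining pair, C7-C3 has made 48% of its change in bond order at the transition state of the methyl member, and C7-C3 has made 45% of its change in bond order at the transition state of the fluoro member. Does that share for C7-C3 go along with the barrier? Among the four members, in two of the three pairs that differ in both, the lower barrier in electronic energy above the separated molecules at ωB97M-V/def2-TZVP//B3LYP-D3(BJ)/def2-SVP in the gas phase goes with the larger share of its change in bond order that C7-C3 has made at the transition state, in the other one with the smaller: the two do not go one way together; in two further pairs the barrier differs though that share does not.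

Now C9-O8. In rising order of the share of its change in bond order that C9-O8 has made at the transition state: the methylthio member, 27%; the fluoro member, 35%, and the acetyl member, 39%, and the methyl member, 39%, about the same. The distances between these two atoms belong beside those shares: in rising order of the length of C9-O8 at the transition state: the fluoro member, 1.97 Å; the methyl member, 2.01 Å, and the acetyl member, 2.02 Å, about the same; the methylthio member, 2.17 Å. C7-C3 is further along than C9-O8 at the transition state of the methylthio member. Along the path as a whole, the transition state is central in all four members.

The charges remain, beginning with the atom that carries the varied group. In rising order of the charge on C9 at the transition state: the methylthio member, -0.13 e; the acetyl member, -0.05 e; the methyl member, 0.04 e; the fluoro member, 0.30 e. Does the charge on C9 go along with the barrier? Among the four members, in three of the five pairs that differ in both, the lower barrier in electronic energy above the separated molecules at ωB97M-V/def2-TZVP//B3LYP-D3(BJ)/def2-SVP in the gas phase goes with the more negative charge on C9 at the transition state, in the other two with the more positive: the two do not go one way together.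

The charge on the oxygen comes next. In rising order of the charge on O8 at the transition state: the methylthio member, -0.51 e; the methyl member, -0.46 e, and the acetyl member, -0.45 e, and the fluoro member, -0.45 e, about the same.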